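The reaction as drawn, `C=CC[N+:3](=[CH2:2])[O-:1].CS[C:7]#[CH:4]>>C=CC[N:3]1[CH2:2][C:7](SC)=[CH:4][O:1]1`, places an allyl group on N3, the formally positive nitrogen of `C=CC[N+:3](=[CH2:2])[O-:1]`, which also bears the methylene carbon C2 through a double bond and the formally negative oxygen O1 through a single bond. In `[CH:4]#[C:7]SC` a methylthio group sits on the internal alkyne carbon C7, and the terminal carbon C4 carries one hydrogen. As drawn, from left to right, this step is a 1,3-dipolar cycloaddition of a nitrone to an alkyne. C2 and O1 are the two reacting ends of the nitrone, with N3 between them, and C7 and C4 are the two ends of the triple bond. Two bonds form: C2-C7, to the carbon bearing sulfur, and O1-C4, to the terminal carbon. C2-N3 drops to a single bond, and C7-C4, drawn triple in the alkyne, is a double bond in `C=CC[N:3]1[CH2:2][C:7](SC)=[CH:4][O:1]1`. This product has a five-membered ring of O1, N3, C2, C7 and C4, and N3 and O1 carry no formal charge in it. A barrier is counted from the separated molecules; the structures are the gas-phase ones throughout, and a solvent model is laid on them in single-point calculations; the barriers told here are electronic energies, all at B3LYP-D3(BJ)/def2-SVP. From the gas phase to a conductor-like polarizable continuum model of toluene this step's barrier goes from 5.6 kcal/mol to 7.4 kcal/mol: the change of medium shifts the barrier by +1.8 kcal/mol. In the class as counted, 474 steps, the same change of medium shifts the barrier by +2.1 kcal/mol in the median, and by +1.3 kcal/mol to +2.7 kcal/mol in eight of ten; this step is one of the counted; it lies within that span. If a further step of this class is in question, the class's rule gives that step's barrier in the conductor-like model of toluene as the one in the gas phase plus 2.1 kcal/mol, plus or minus 0.8 kcal/mol (so far does the span reach from its median); such a margin leaves the continuum model's own error aside. With this step's own numbers the rule reads 5.6 kcal/mol plus 2.1 kcal/mol, or 7.7 kcal/mol; the calculation in the conductor-like model of toluene gives 7.4 kcal/mol; the two lie 0.3 kcal/mol apart, inside the margin; without the 2.1 kcal/mol of the rule the gap is 1.8 kcal/mol.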